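`CC[N+:6](=[CH2:4])[O-:3].Clc1cccc([C:2]#[N:9])c1>>CC[N:6]1[CH2:4][N:9]=[C:2](c2cccc(Cl)c2)[O:3]1`

`CC[N+:6](=[CH2:4])[O-:3].c1coc([C:2]#[N:9])n1>>CC[N:6]1[CH2:4][N:9]=[C:2](c2ncco2)[O:3]1`

Each of the two reactions drawn here, read from left to right, is a 1,3-dipolar cycloaddition of a nitrone to a cyano group.

The single change between the two structures is the group on C2, the carbon of the cyano group: the 3-chlorophenyl member carries a benzene ring with a chlorine atom meta to the cyano group, and the oxazol-2-yl member carries a ring of five atoms in which the carbon bonded to C2 stands between the ring oxygen and the ring nitrogen. The changed group therefore sits directly on an atom that gains a bond. The other reactant is the same in both members: a nitrone whose N6 bears a formal positive charge, an ethyl group, a double bond to the methylene carbon C4 and a single bond to O3, which bears a formal negative charge. Its three atoms C4, N6 and O3 add across the two atoms C2 and N9 of the cyano group. Two bonds form, C4-N9 and O3-C2, and no bond breaks. C4-N6 drops to a single bond, and the triple bond N9-C2 drops to a double bond. Each product is a neutral ring of five atoms, running N6, C4, N9, C2, O3 and closed by the N6-O3 bond, with the ethyl group on N6 and the changed group on C2.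

A gap is called only where it is larger than 1.0 kcal/mol; the two barriers have the same kind of zero: the separated molecules; the kind of energy and the level stay the same throughout: electronic energy, at B3LYP-D3(BJ)/def2-SVP; each structure is the one optimised in the gas phase, with the solvent model added by a single-point calculation.

In the gas phase the barrier is 7.4 kcal/mol for the 3-chlorophenyl member and 7.6 kcal/mol for the oxazol-2-yl member; at 0.2 kcal/mol apart the two are too close to call.

For the 3-chlorophenyl member the barrier in a conductor-like polarizable continuum model of toluene is 9.9 kcal/mol, for the oxazol-2-yl member it is 8.5 kcal/mol: the two lie 1.4 kcal/mol apart, and the oxazol-2-yl member has the lower barrier.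

The 3-chlorophenyl member's barrier moves by +2.5 kcal/mol from the gas phase to the conductor-like model of toluene, the oxazol-2-yl member's by +0.9 kcal/mol; the oxazol-2-yl member's barrier less the 3-chlorophenyl member's makes a gap of +0.2 kcal/mol before the change and of -1.4 kcal/mol after, a move of 1.6 kcal/mol.

Taking the counted pairs of the class together, 36 pairs of 31 reactions, the same change of medium moves a barrier by 2.2 kcal/mol in the median and a pair's gap by 0.5 kcal/mol, sizes without sign; eight of ten gaps move by 1.5 kcal/mol or less; 26 of the pairs have a gap that is called in the gas phase: in the conductor-like model of toluene the order is kept in 23 of these, turned round in none and too close to call in 3; this pair is among those counted.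

Turning to a further pair of the class, take the gap in the gas phase as the estimate of the gap in the conductor-like model of toluene, usually to within 1.5 kcal/mol; against a gap's 0.5 kcal/mol, a barrier's own median move is 2.2 kcal/mol: twice as much or more; these numbers leave aside how near the continuum model comes to the truth.

Worked on this pair: a move of 1.6 kcal/mol, beyond the allowance of 1.5 kcal/mol; in the gas phase the two are too close to call; in the conductor-like model of toluene the oxazol-2-yl member has the lower barrier.

How often such an estimate holds was counted on some computed cases of the class; for further cases it may hold less often.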